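In `CC(=O)O[C@:3]1(C)[CH2:9][CH:7]=[N:8]1>>CC(=O)O/[C:3](C)=[N:8]/[CH:7]=[CH2:9]` the drawing makes its demands plain: C9-C3 breaks, C9-C7 rises to a double bond, N8-C3 rises to a double bond and C7-N8 drops to a single bond. A four-membered ring becomes an open chain. The second reaction starts from `C[C@@]1(c2ccoc2)CC=N1`, where the same ring has to open at the same carbon.

What exactly differs between the two? The methyl group on C3 stays, and so do the methylene carbon C9, the carbon C7 and the nitrogen N8. The one change is the other group on C3, acetoxy in the first reactant and 3-furyl in the second. In the acetoxy member C3 holds an oxygen, and in the 3-furyl member it holds a carbon of the furan ring. The change therefore sits directly on an atom that loses a bond.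

Before any number, what has to be known? Does this swap move the barrier at all, and in which direction? Do the two saddle points differ, and in what? Do the two steps end alike?

Energies are given in electronic energy at ωB97M-V/def2-TZVP//B3LYP-D3(BJ)/def2-SVP in the gas phase and a barrier is counted from the reactant at its lowest located minimum, unless something else is named. On the first question, the calculation is plain: going from the acetoxy member to the 3-furyl member raises the barrier in electronic energy above the reactant at its lowest located minimum at ωB97M-V/def2-TZVP//B3LYP-D3(BJ)/def2-SVP in the gas phase by 1.2 kcal/mol, from 33.3 kcal/mol to 34.5 kcal/mol.

One energy difference leaves the saddle points themselves unseen, and each has to be inspected in turn. Bond orders are Wiberg bond orders in the IAO basis and charges are IAO charges, at B3LYP-D3(BJ)/def2-SVP. Where does each saddle point stand on the way from ring to chain? In the calculation, the transition state is central in both members.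

The group sits on C3. The bond to ask about next is C9-C3, and with it the charge on the far end of that bond. At this point the computed structures give a clear answer: the two members are about the same in the C9-C3 distance and the charge on C9, all at the transition state.

What about the carbon that carries the changed group? For this atom, the charge on C3 at the transition state of the acetoxy member, 0.35 e, is more positive than that at the transition state of the 3-furyl member, 0.19 e.

Where does each step end? The products are `[CH2:9]=[CH:7]/[N:8]=[C:3](\C)OC(C)=O` and `[CH2:9]=[CH:7]/[N:8]=[C:3](\C)c1ccoc1`, each an open chain with C9-C7 and N8-C3 drawn double. Setting the two ends side by side, the reaction energy in electronic energy between the reactant and the product, each at its lowest located minimum at ωB97M-V/def2-TZVP//B3LYP-D3(BJ)/def2-SVP in the gas phase for the acetoxy member, -4.7 kcal/mol, is higher than that for the 3-furyl member, -6.6 kcal/mol.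

A sceptic also asks for the barriers from the method used for the geometries, and there the barrier in electronic energy above the reactant at its lowest located minimum at B3LYP-D3(BJ)/def2-SVP in the gas phase for the acetoxy member, 28.8 kcal/mol, and that for the 3-furyl member, 29.6 kcal/mol, are about the same.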